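The forecaster had before it only the two drawn structures, the list of bonds that change, the level and the medium. It had no geometry, no energy and no bond order from the calculation. What the drawings show is plain enough. The reactant `C[c:3]1[cH:8][n:6](C)[c:2](=O)[nH]1` is a five-membered ring in which the carbonyl carbon C2 sits between two nitrogens, one of them the methylated N6, the other bearing a hydrogen. In the product `C/[N:6]=[CH:8]/[C@@:3]1(C)N[C:2]1=O` the ring has three members. N6-C2 breaks and C2-C3 forms, so that C2 moves from the nitrogen to the methyl-bearing ring carbon. C3 ends with four substituents other than hydrogen, and C8 and N6 are left outside the ring as an imine. With its labels the step is written `C[c:3]1[nH][c:2](=O)[n:6](C)[cH:8]1>>C[C@:3]1(/[CH:8]=[N:6]/C)N[C:2]1=O`. The reacting atoms C2, C3, C8 and N6 make up a ring of four atoms at the transition state.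

From these drawings the forecaster reasoned that everything about the product would be costly. It argued that the delocalization of the five-membered ring would be given up and that a three-membered ring holding a carbonyl group would have to be built. The forecaster thought that the two methyl groups would offer no real help. It reasoned that the lone pair of N6 would be needed for the imine and that it could therefore not help to hold C2. The forecaster pictured the hydrogen-bearing nitrogen as the pivot about which C2 would swing, and it expected the donation of that nitrogen into the carbonyl group to be the only relief. The forecaster concluded that the barrier should lie above what ordinary pericyclic steps demand. The forecaster inferred that a migration so costly should have a transition state that looks like the product. It expected C2-C3 to be largely made there, and it expected N6-C2 to be stretched already.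

The geometry comes before the energies. In the reactant the calculation gives an N6-C2 distance of 1.39 Å at the reactant end of the path, and in the product it gives a C2-C3 distance of 1.49 Å at the product end of the path. At the saddle point it finds 2.04 Å for C2-C3 and 2.27 Å for N6-C2 at the transition state, with a single imaginary frequency of 412i cm-1. In that mode both bonds take part: N6-C2 makes up 58% of the stretching of the two forming and breaking bonds in the imaginary mode, and C2-C3 makes up 42% of the stretching of the two forming and breaking bonds in the imaginary mode.

How far has each bond come at that point? On the terms used, charges are IAO charges and bond orders are Wiberg bond orders in the IAO basis, at B3LYP-D3(BJ)/def2-SVP. The calculation gives an N6-C2 bond order of 0.22 at the transition state and a C2-C3 bond order of 0.24. Set against the two ends of the path, N6-C2 stands at 82% of its change in bond order, while C2-C3 stands at 25% of its change in bond order. In the calculation at the transition state, N6-C2 is further along than C2-C3, and along the path the bonds change in one stage. For the pair of bonds the calculation finds that the two forming and breaking bonds have made 54% of their change in bond order on average at the transition state. The other two bonds of the four-atom ring are described by an N6-C8 bond order of 1.56 and a C3-C8 bond order of 1.32. The charges belong to the same account. For N6 the calculation gives -0.15 e on N6 at the reactant end of the path and -0.39 e on N6 at the transition state. For C2 it gives 0.45 e on C2 at the reactant end of the path and 0.56 e on C2 at the transition state.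

The energies can now be taken up, and their convention is stated once: the level is ωB97M-V/def2-TZVP//B3LYP-D3(BJ)/def2-SVP in the gas phase and the energies are given in electronic energy, unless something else is named; a barrier is counted from the minimum at the reactant end of the path. For the two minima the calculation gives a reaction energy of 55.3 kcal/mol in electronic energy between the minima at the two ends of the path at ωB97M-V/def2-TZVP//B3LYP-D3(BJ)/def2-SVP in the gas phase. As to the height of the saddle point, on this one geometry the barrier in electronic energy above the minimum at the reactant end of the path in the gas phase comes to 87.9 kcal/mol at B3LYP-D3(BJ)/def2-SVP, 90.4 kcal/mol at M06-2X/def2-TZVP and 88.9 kcal/mol at ωB97M-V/def2-TZVP.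

The verdicts are taken item by item. On the energy, the blind forecast of 82.0 kcal/mol for the barrier in electronic energy above the minimum at the reactant end of the path at ωB97M-V/def2-TZVP//B3LYP-D3(BJ)/def2-SVP in the gas phase came out 6.9 kcal/mol too low. On the bond that forms, the blind forecast of 1.85 Å for C2-C3 at the transition state came out 0.19 Å too short. On the bond that breaks, the forecast of 2.05 Å for N6-C2 came out 0.22 Å too short. On the place of the saddle point along the path, the blind forecast that the transition state would be late does not hold: the transition state is central.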